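`O=[C:1]1[CH2:7][CH2:3][C@@H:9]1c1ncco1`

The carbonyl oxygen on C1 and the oxazole ring on the neighbouring C9 are the groups that sit on the reacting atoms in `O=[C:1]1[CH2:7][CH2:3][C@@H:9]1c1ncco1>>O=[C:1]=[CH2:7].c1coc([CH:9]=[CH2:3])n1`. The step drawn here, read from left to right, is a [2+2] cycloreversion of a cyclobutanone to a ketene and an alkene. The reactant, `O=[C:1]1[CH2:7][CH2:3][C@@H:9]1c1ncco1`, has a four-membered carbocycle made up of C1, C7, C3 and C9. C1 is the carbonyl carbon, while C7 and C3 are methylene carbons. C9 is a stereocentre as drawn and bears one hydrogen. The oxazole on C9 is a five-membered ring holding one nitrogen and one oxygen, and it attaches through the carbon that lies between those two atoms. C7-C3 breaks and C9-C1 breaks; these are opposite sides of the four-membered ring. C7-C1 rises to a double bond in the ketene `[CH2:7]=[C:1]=O`, in which C1 bears the oxygen and C7 two hydrogens. C3-C9 rises to a double bond in the alkene `[CH2:3]=[CH:9]c1ncco1`, in which C9 bears the oxazole and one hydrogen, and C3 two hydrogens. The structures are the gas-phase ones throughout, and a solvent model is laid on them in single-point calculations; barriers are told in electronic energy, at B3LYP-D3(BJ)/def2-SVP; the zero of every barrier is the reactant at its lowest located minimum. This step's barrier is 49.4 kcal/mol in a conductor-like polarizable continuum model of acetonitrile and 50.7 kcal/mol in the SMD (solvation model based on density) continuum model of acetonitrile, a shift of +1.3 kcal/mol with the change of model. Looking at all 53 counted steps of this class, the median of the shifts is +1.1 kcal/mol, and +0.8 kcal/mol to +1.4 kcal/mol is the span of eight in ten; this step, itself counted, lies within that span. As for a further step of this class, the estimate of the barrier in the SMD model of acetonitrile is the value in the conductor-like model of acetonitrile plus 1.1 kcal/mol; the margin on that is 0.3 kcal/mol, the farthest that the span runs from its median; the margin is as wide as the shift scatters in the class and says nothing of a model's accuracy. Worked through for this step, 49.4 kcal/mol plus 1.1 kcal/mol equals 50.5 kcal/mol, and the calculation in the SMD model of acetonitrile has 50.7 kcal/mol, so that 0.2 kcal/mol lies between the two, inside the margin; the barrier in the conductor-like model of acetonitrile, left as it is, lies 1.3 kcal/mol from the value computed in the SMD model of acetonitrile.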